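Bonds to make and break in `C[CH:1]=[N+:3]=[N-:7].C[C:6]#[C:4]c1ncco1>>C[C@@H:1]1[N:3]=[N:7][C:4](c2ncco2)=[C:6]1C`: C1-C6 and N7-C4 are the two new bonds, and no bond breaks outright. C1-N3 drops to a single bond. C6-C4 is a triple bond in `C[C:6]#[C:4]c1ncco1` and a double bond in `C[C:6]1=[C:4](c2ncco2)[N:7]=[N:3][C@H:1]1C`. C1 carries a methyl group and a hydrogen, C6 carries a methyl group, and C4 carries the ring of nitrogen, oxygen and three carbons, which stays as drawn on both sides. In the product, C1, N3, N7, C4 and C6 make up a new five-membered ring.

As drawn, from left to right, this step is a 1,3-dipolar cycloaddition of a diazo compound to an alkyne.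

The saddle point and the minima on both sides were optimised at B3LYP-D3(BJ)/def2-SVP, and at the saddle point the reacting atoms form a ring of five atoms. Every other level here is a single point on those structures. Three questions for later me. How high is the barrier, level by level? What does the reaction energy come to at each level? How far does each barrier stand from the barrier at the level of the optimisation?

What follows is electronic energy at B3LYP-D3(BJ)/def2-SVP in the gas phase wherever nothing else is named, with each barrier counted from the complex of the two partners.

On the optimised structures themselves, the step has a barrier of 18.5 kcal/mol in electronic energy above the complex of the two partners at B3LYP-D3(BJ)/def2-SVP in the gas phase. Next comes a pair of single points that shares a functional and differs in basis set. The first of the pair gives a barrier of 19.3 kcal/mol in electronic energy above the complex of the two partners at M06-2X/6-31G(d)//B3LYP-D3(BJ)/def2-SVP in the gas phase. The second of the pair gives a barrier of 19.6 kcal/mol in electronic energy above the complex of the two partners at M06-2X/6-311+G(d,p)//B3LYP-D3(BJ)/def2-SVP in the gas phase. Then three other functionals, one at a time. The calculation arrives at a barrier of 20.1 kcal/mol in electronic energy above the complex of the two partners at ωB97X-D/6-311+G(d,p)//B3LYP-D3(BJ)/def2-SVP in the gas phase. The next single point brings a barrier of 19.4 kcal/mol in electronic energy above the complex of the two partners at ωB97M-V/def2-TZVP//B3LYP-D3(BJ)/def2-SVP in the gas phase. The last one brings a barrier of 17.0 kcal/mol in electronic energy above the complex of the two partners at PBE0-D3(BJ)/def2-TZVP//B3LYP-D3(BJ)/def2-SVP in the gas phase.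

Now the reaction energies, with the levels in the same order. The optimised structures themselves yield a reaction energy in electronic energy between the minima at the two ends of the path at B3LYP-D3(BJ)/def2-SVP in the gas phase that comes to -50.6 kcal/mol. The pair gives a reaction energy in electronic energy between the minima at the two ends of the path at M06-2X/6-31G(d)//B3LYP-D3(BJ)/def2-SVP in the gas phase that comes to -57.2 kcal/mol, and then a reaction energy in electronic energy between the minima at the two ends of the path at M06-2X/6-311+G(d,p)//B3LYP-D3(BJ)/def2-SVP in the gas phase that comes to -52.6 kcal/mol. For the remaining three, the step has a reaction energy in electronic energy between the minima at the two ends of the path at ωB97X-D/6-311+G(d,p)//B3LYP-D3(BJ)/def2-SVP in the gas phase that comes to -55.5 kcal/mol. Next stands a reaction energy in electronic energy between the minima at the two ends of the path at ωB97M-V/def2-TZVP//B3LYP-D3(BJ)/def2-SVP in the gas phase that comes to -55.8 kcal/mol. The last entry is a reaction energy in electronic energy between the minima at the two ends of the path at PBE0-D3(BJ)/def2-TZVP//B3LYP-D3(BJ)/def2-SVP in the gas phase that comes to -57.9 kcal/mol.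

Back to the barrier, for the third question, once more in the same order. For the first of the pair, going from B3LYP-D3(BJ)/def2-SVP to M06-2X/6-31G(d)//B3LYP-D3(BJ)/def2-SVP, in electronic energy in the gas phase, moves the barrier, counted from the complex of the two partners, by 0.8 kcal/mol, which counts as about the same. For the second of the pair, going from B3LYP-D3(BJ)/def2-SVP to M06-2X/6-311+G(d,p)//B3LYP-D3(BJ)/def2-SVP, in electronic energy in the gas phase, raises the barrier, counted from the complex of the two partners, by 1.1 kcal/mol. Then the other functionals, and here going from B3LYP-D3(BJ)/def2-SVP to ωB97X-D/6-311+G(d,p)//B3LYP-D3(BJ)/def2-SVP, in electronic energy in the gas phase, raises the barrier, counted from the complex of the two partners, by 1.6 kcal/mol. Next, going from B3LYP-D3(BJ)/def2-SVP to ωB97M-V/def2-TZVP//B3LYP-D3(BJ)/def2-SVP, in electronic energy in the gas phase, moves the barrier, counted from the complex of the two partners, by 0.9 kcal/mol, which counts as about the same. And for the last single point, going from B3LYP-D3(BJ)/def2-SVP to PBE0-D3(BJ)/def2-TZVP//B3LYP-D3(BJ)/def2-SVP, in electronic energy in the gas phase, lowers the barrier, counted from the complex of the two partners, by 1.5 kcal/mol.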